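`CCS/[CH:7]=[CH:1]/[CH:2]=[CH2:6].FC(F)[CH:8]=[O:9]`

The ring in which the bonds change holds six atoms, C7, C1, C2 and C6 of one molecule with C8 and O9 of the other, in the step `CCS/[CH:7]=[CH:1]/[CH:2]=[CH2:6].FC(F)[CH:8]=[O:9]>>CCS[C@@H:7]1[CH:1]=[CH:2][CH2:6][C@@H:8](C(F)F)[O:9]1`. The step drawn here, read from left to right, is a hetero-Diels-Alder reaction of a diene with a heterodienophile. C7 carries the ethylthio group and C8 the difluoromethyl group. Two bonds form, C6-C8 and C7-O9. C2-C1 rises to a double bond, while C6-C2, C1-C7 and C8-O9 each drop to a single bond. The transition state on this path is exo, with the difluoromethyl group as the reference. How high is the barrier of this step, and what becomes of that height when the kind of energy is exchanged, then the level of theory, then the medium? Where does the path end?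

For the numbers that answer these questions, unless the sentence names something else, read every energy as electronic energy at ωB97M-V/def2-TZVP on geometries from B3LYP-D3(BJ)/def2-SVP in the gas phase and every barrier as measured from the separated molecules. In the calculation, the step faces a barrier that comes to 13.2 kcal/mol in electronic energy above the separated molecules at ωB97M-V/def2-TZVP//B3LYP-D3(BJ)/def2-SVP in the gas phase. One step on from the bare electronic energy, the same saddle point has a barrier that comes to 15.6 kcal/mol in electronic energy with zero-point energy above the separated molecules at ωB97M-V/def2-TZVP//B3LYP-D3(BJ)/def2-SVP in the gas phase. Enthalpy comes next, as a barrier that comes to 14.5 kcal/mol in enthalpy above the separated molecules at ωB97M-V/def2-TZVP//B3LYP-D3(BJ)/def2-SVP in the gas phase. Free energy then brings a barrier that comes to 29.7 kcal/mol in free energy (harmonic, 1 atm) above the separated molecules at ωB97M-V/def2-TZVP//B3LYP-D3(BJ)/def2-SVP in the gas phase. The treatment of low modes after Grimme places the entropy of each vibration between that of a harmonic oscillator and that of a free rotor, closer to the rotor the softer the vibration, while zero-point energy and enthalpy stay harmonic. That treatment yields a barrier that comes to 30.1 kcal/mol in free energy (low modes after Grimme, 1 atm) above the separated molecules at ωB97M-V/def2-TZVP//B3LYP-D3(BJ)/def2-SVP in the gas phase. A change of standard state brings a barrier that comes to 27.8 kcal/mol in free energy (harmonic, 1 M) above the separated molecules at ωB97M-V/def2-TZVP//B3LYP-D3(BJ)/def2-SVP in the gas phase. The same change with the Grimme treatment brings a barrier that comes to 28.2 kcal/mol in free energy (low modes after Grimme, 1 M) above the separated molecules at ωB97M-V/def2-TZVP//B3LYP-D3(BJ)/def2-SVP in the gas phase.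

Now the geometries stay as they are and the level of theory changes. With the saddle point and the minima on both sides kept as optimised at B3LYP-D3(BJ)/def2-SVP, the barrier in electronic energy above the separated molecules in the gas phase comes to 5.4 kcal/mol at B3LYP-D3(BJ)/def2-SVP, 13.0 kcal/mol at B3LYP/6-31G(d), 5.3 kcal/mol at B3LYP-D3(BJ)/6-31G(d) and 13.2 kcal/mol at ωB97M-V/def2-TZVP. Counted against the level of the geometries, set against B3LYP-D3(BJ)/def2-SVP, B3LYP/6-31G(d)//B3LYP-D3(BJ)/def2-SVP raises the barrier, counted from the separated molecules, by 7.6 kcal/mol; both barriers are in electronic energy in the gas phase. In the same comparison, set against B3LYP-D3(BJ)/def2-SVP, B3LYP-D3(BJ)/6-31G(d)//B3LYP-D3(BJ)/def2-SVP moves the barrier, counted from the separated molecules, by 0.1 kcal/mol: the two values count as about the same; both barriers are in electronic energy in the gas phase.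

Continuum models of a solvent come last. For one solvent, the barrier, counted from the separated molecules, moves by 0.5 kcal/mol on the way from the gas phase into a conductor-like polarizable continuum model of acetonitrile, at B3LYP-D3(BJ)/def2-SVP, in electronic energy: the two values count as about the same, and the barrier, counted from the separated molecules, moves by 0.6 kcal/mol on the way from the gas phase into the SMD (solvation model based on density) continuum model of acetonitrile, at B3LYP-D3(BJ)/def2-SVP, in electronic energy: the two values count as about the same. For the other solvent, the barrier, counted from the separated molecules, moves by 0.3 kcal/mol on the way from the gas phase into a conductor-like polarizable continuum model of toluene, at B3LYP-D3(BJ)/def2-SVP, in electronic energy: the two values count as about the same, and the barrier, counted from the separated molecules, moves by 0.4 kcal/mol on the way from the gas phase into the SMD (solvation model based on density) continuum model of toluene, at B3LYP-D3(BJ)/def2-SVP, in electronic energy: the two values count as about the same.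

The path ends at the ring product. The step has a reaction energy that comes to -21.7 kcal/mol in electronic energy between the minima at the two ends of the path at B3LYP-D3(BJ)/def2-SVP in the gas phase. It also has a reaction energy that comes to -27.1 kcal/mol in electronic energy between the minima at the two ends of the path at ωB97M-V/def2-TZVP//B3LYP-D3(BJ)/def2-SVP in the gas phase.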